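Begin with what sits on the reacting atoms in `[CH:3]#[N+:6][NH-:2].CCN(C)[C:8]#[N:5]>>CCN(C)[c:8]1[nH:2][n:6][cH:3][n:5]1`. Partner A is `[CH:3]#[N+:6][NH-:2]`, which bears N2, C3 and N6, and partner B is `CCN(C)[C:8]#[N:5]`, which bears N5 and C8. In partner A the three atoms run in a chain, C3 to N6 to N2, with a triple bond drawn between C3 and N6. C3 carries one hydrogen, N2 carries one hydrogen and the negative formal charge, and N6 in the middle carries the positive formal charge and no hydrogen. In partner B the carbon C8 is tied by a triple bond to N5, which carries nothing further, and on its other side C8 holds an amino nitrogen with an ethyl group and a methyl group. Apart from that amino group, the only things on the reacting atoms are two hydrogens.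

The step drawn here, read from left to right, is a 1,3-dipolar cycloaddition of a nitrile imine to a nitrile.

The product, `CCN(C)[c:8]1[n:5][cH:3][n:6][nH:2]1`, is a ring of five atoms. To reach it, two bonds form: C3-N5 and N2-C8. C3 ends up joined to N5 and N2 ends up joined to C8, so each end of the chain in partner A finds one end of the cyano group. The hydrogen on N2 stays on N2, the hydrogen on C3 stays on C3, and the amino group stays on C8. No atom leaves either partner.

That leaves several open questions. Do the two new bonds grow in step, or does one run ahead? Which partner gives electrons to the other? What does it cost to bend each partner into shape, and how high is the climb? Where does the step end?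

Take the transition state, where the reacting atoms form a ring of five atoms. The optimised structure has C3-N5 at 1.94 Å and N2-C8 at 2.77 Å at the transition state. To ask how far each bond has come, a measure is needed: charges are IAO charges and bond orders are Wiberg bond orders in the IAO basis, at B3LYP-D3(BJ)/def2-SVP. The same structure has a bond order of 0.38 for C3-N5 at the transition state and a bond order of 0.08 for N2-C8. C3-N5 has made 29% of its change in bond order, while N2-C8 has made 6% of its change in bond order. Along the path N2-C8 lags behind C3-N5. And where does this point lie between the two ends? The transition state is early, and the path runs in two stages through a single transition state, with no minimum between them. What moves at the top of the pass? The calculation finds a single imaginary frequency of 422i cm-1, and of the stretching of the two forming bonds in the imaginary mode, C3-N5 makes up 87%.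

Which partner gives electrons? Partner B has given up 0.17 e of charge at the transition state, and partner A has taken up 0.17 e of charge at the transition state. On the orbital side, the gap from the HOMO of partner A to the LUMO of partner B at B3LYP-D3(BJ)/def2-SVP, 7.5 eV, is larger than the gap from the HOMO of partner B to the LUMO of partner A at B3LYP-D3(BJ)/def2-SVP, 5.9 eV.

Now the climb. Barriers are counted from the complex of the two partners; unless something else is named they are given in free energy (harmonic, 1 M), in the gas phase, at ωB97M-V/def2-TZVP//B3LYP-D3(BJ)/def2-SVP. On that footing the calculation puts the step at a 16.2 kcal/mol barrier in free energy (harmonic, 1 M) above the complex of the two partners at ωB97M-V/def2-TZVP//B3LYP-D3(BJ)/def2-SVP in the gas phase. What goes into the bending? The electronic distortion energy of partner A at B3LYP-D3(BJ)/def2-SVP in the gas phase, 16.9 kcal/mol, is larger than that of partner B, 1.4 kcal/mol. The 16.9 kcal/mol of electronic energy to distort partner A, the 1.4 kcal/mol of electronic energy to distort partner B and the electronic interaction energy of -14.6 kcal/mol between them add up to the barrier of 3.7 kcal/mol in electronic energy above the separated molecules at B3LYP-D3(BJ)/def2-SVP in the gas phase.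

The ring, once closed, has C3-N5 measuring 1.36 Å at the product end of the path and N2-C8 measuring 1.36 Å. The step ends with a reaction energy in free energy (harmonic, 1 M) between the minima at the two ends of the path at ωB97M-V/def2-TZVP//B3LYP-D3(BJ)/def2-SVP in the gas phase that comes to -73.3 kcal/mol.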